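`Clc1ccc(/[CH:3]=[S+:7]/[O-:8])cc1.FC(F)(F)[C:2]#[CH:4]>>FC(F)(F)[C:2]1=[CH:4][O:8][S:7][C@@H:3]1c1ccc(Cl)cc1`

`Clc1ccc(/[CH:3]=[S+:7]/[O-:8])cc1.Br[C:2]#[CH:4]>>Clc1ccc([C@@H:3]2[S:7][O:8][CH:4]=[C:2]2Br)cc1`

As drawn, from left to right, either reaction is a 1,3-dipolar cycloaddition of a sulfine (a thiocarbonyl oxide) to an alkyne.

Same sulfine in both reactions: C3 carries one hydrogen and a chlorophenyl ring with its chlorine para to C3, and C3 is double-bonded to S7, which holds O8. As drawn, S7 has the formal positive charge and O8 the formal negative one. The partner each time is a terminal alkyne, with C4 carrying the hydrogen and C2 carrying the substituent.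

Two bonds form, the same pair in both members: C3-C2 and O8-C4. Nothing is drawn as breaking. C3-S7 drops to a single bond, and C2-C4 goes from the triple bond of the alkyne to the double bond of the product.

The one thing changed is the substituent on C2: a trifluoromethyl group in the trifluoromethyl member, a bromine atom in the bromo member. C2 is one of the atoms that takes a new bond, so the varied group stands directly on a reacting atom.

Each product is a neutral five-membered ring, running C3, S7, O8, C4, C2 and back to C3. S7 and O8 stay bonded in it. C3 is now a stereocentre, holding its hydrogen, the chlorophenyl ring, S7 and C2. C4 keeps its hydrogen. The trifluoromethyl member ends with a trifluoromethyl group on the ring carbon C2, the bromo member with bromine there.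

Which barrier is the lower is said only for gaps over 1.0 kcal/mol; both levels use one set of geometries, optimised at B3LYP-D3(BJ)/def2-SVP; the zero of both barriers is the separated molecules; all barriers here are electronic energies in the gas phase.

At M06-2X/def2-TZVP, the trifluoromethyl member has a barrier of 15.4 kcal/mol and the bromo member one of 19.9 kcal/mol; between the two lies a gap of 4.5 kcal/mol, the trifluoromethyl member being the lower.

At ωB97M-V/def2-TZVP the calculation gives 14.4 kcal/mol for the trifluoromethyl member and 18.6 kcal/mol for the bromo member; between the two lies a gap of 4.2 kcal/mol, the trifluoromethyl member being the lower.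

Going from M06-2X/def2-TZVP to ωB97M-V/def2-TZVP, the barrier of the trifluoromethyl member moves by -1.0 kcal/mol, that of the bromo member by -1.3 kcal/mol; the bromo member's barrier less the trifluoromethyl member's makes a gap of +4.5 kcal/mol before the change and of +4.2 kcal/mol after, a move of 0.3 kcal/mol.

Among 617 counted pairs that 500 reactions of the class form, barriers move by 0.6 kcal/mol in the median, gaps by 0.2 kcal/mol, each taken without its sign; in eight of ten pairs the gap moves by 0.5 kcal/mol at most; where the gap is called at M06-2X/def2-TZVP, in 289 pairs, the order holds at ωB97M-V/def2-TZVP in 280, turns in none and is too close to call in 9; the class's count takes in this pair too.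

If a further pair of this class is in question, take the gap at M06-2X/def2-TZVP as the estimate of the gap at ωB97M-V/def2-TZVP, usually to within 0.5 kcal/mol; a barrier by itself moves by 0.6 kcal/mol in the median, at least twice as far as a gap (0.2 kcal/mol); these numbers leave aside how near either level comes to the truth.

Here the gap moves by 0.3 kcal/mol, which is within the allowance of 0.5 kcal/mol; the order of the two holds, with the trifluoromethyl member the lower at M06-2X/def2-TZVP as at ωB97M-V/def2-TZVP.

How often such an estimate holds was counted on some computed cases of the class; for further cases it may hold less often.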